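Beside the reacting atoms of `CO[c:8]1[cH:7][cH:9]oc(=O)[cH:6]1.C[C:2]#[C:3]C=O>>CO[C:8]1=[CH:7][C@H:9]2OC(=O)[C@@H:6]1[C:2](C)=[C:3]2C=O` stand several groups: C6 carries one hydrogen and is bonded to the ring carbonyl carbon, with the methoxy group on its neighbour C8; C9 carries one hydrogen and the ring oxygen; C2 bears a methyl group and C3 a formyl group. As drawn, from left to right, this step is a Diels-Alder reaction of a 2-pyrone with an alkyne. The left side holds two molecules: the pyrone, a six-membered ring of five carbons and one oxygen, and the alkyne, an open chain of four carbons. The right side holds one molecule, a bicyclic compound with eight ring atoms. Two bonds form, C6-C2 and C9-C3, and each joins a pyrone carbon to an alkyne carbon. No bond breaks. C6-C8 drops to a single bond, and C7-C9 drops to a single bond as well. C8-C7 rises to a double bond. C2-C3, a triple bond in the alkyne, becomes a double bond in the product. C6 and C9 are the bridgehead atoms of the product, and three bridges of two atoms each run between them: C8 with C7, C2 with C3, and the carbonyl carbon with the ring oxygen. Throughout this class two molecules become one; a single level serves throughout, B3LYP-D3(BJ)/def2-SVP in the gas phase, for geometries and harmonic frequencies too; for both reaction energies the reactant side's energy is taken off the product side's: a difference between the separate, relaxed molecules of the two sides; each species counts as an ideal gas at 1 atm, 298.15 K. The electronic reaction energy of this step, -39.2 kcal/mol, becomes -19.9 kcal/mol in free energy: the correction amounts to +19.3 kcal/mol. +16.3 kcal/mol is the entropy term by itself: two freely moving molecules have become one, which trades translation and rotation for vibration; beside the entropy term stands +3.0 kcal/mol of zero-point energy and thermal enthalpy. Over all 22,021 computed steps in which two molecules become one, whatever their class, none larger than 28 non-hydrogen atoms, the corrections have their median at +18.1 kcal/mol; +16.1 kcal/mol to +19.7 kcal/mol holds four in five; where no class is known, add 18.1 kcal/mol to the electronic reaction energy and keep a margin of 2.0 kcal/mol. That count is mostly of cycloadditions, though, and a whole class of any kind can lie outside its margin, often at about 15 kcal/mol. In this class by itself 389 steps are counted: a median correction of +18.1 kcal/mol, with four in five from +16.6 kcal/mol to +18.9 kcal/mol; the step told here stands over that range. For a further step of the class: add 18.1 kcal/mol to its electronic reaction energy to obtain the one in free energy; margin 1.5 kcal/mol, as far as that range reaches from the median; the two margins come from how far the corrections scatter; the error of the level itself is in neither. On this step, by the count of molecules alone, -39.2 kcal/mol plus 18.1 kcal/mol gives -21.1 kcal/mol, 1.2 kcal/mol from the computed -19.9 kcal/mol: inside the count's margin of 2.0 kcal/mol. The class's rule yields -39.2 kcal/mol plus 18.1 kcal/mol, that is -21.1 kcal/mol, and leaves 1.2 kcal/mol to the computed -19.9 kcal/mol: inside the class's margin of 1.5 kcal/mol; on this step neither rule is the closer; since the class's margin is the longer side of the class's range, a step beyond the end nearer the median can still lie inside that margin.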